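`COC[C@@]1(C(=O)OC)C[C@@H:8]2[N:3]=[N:5][C@@:4]1(C)[N:9]=[N:7]2`

Here is the step as drawn, with a methyl group on C4 and one hydrogen on C8: `COC[C@@]1(C(=O)OC)C[C@@H:8]2[N:3]=[N:5][C@@:4]1(C)[N:9]=[N:7]2>>COC[C@@]1(C(=O)OC)C[CH:8]=[N:3][N:5]=[C:4]1C.[N:7]#[N:9]`. The step drawn here, read from left to right, is a retro-Diels-Alder loss of dinitrogen from the bicyclic adduct of an azine and an alkene.

On the left stands `COC[C@@]1(C(=O)OC)C[C@H:8]2[N:7]=[N:9][C@:4]1(C)[N:5]=[N:3]2`, in which C4 and C8 are the two bridgehead atoms, with three bridges of two atoms each running between them. One bridge is N5 and N3, joined by a double bond, with N5 on C4 and N3 on C8. Another is N9 and N7, also joined by a double bond, with N9 on C4 and N7 on C8. The third bridge is made of carbon. From C4 it reaches a ring carbon that bears a methyl ester group, attached through its carbonyl carbon, and a methoxymethyl group, and from there it reaches C8 through a methylene group. All four nitrogens carry no hydrogen, and each is bonded to one carbon and one nitrogen.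

Two bonds break, C4-N9 and N7-C8. The pair N9 and N7 leaves as dinitrogen, `[N:7]#[N:9]`, and N9-N7 is drawn double in the reactant and triple in this product. The other product is `COC[C@@]1(C(=O)OC)C[CH:8]=[N:3][N:5]=[C:4]1C`. It is a single ring of six atoms, four carbons and two adjacent nitrogens. In this ring C4-N5 rises to a double bond, C8-N3 rises to a double bond, and N3-N5 drops to a single bond. No bond joins two atoms that were unconnected on the left, and neither side carries a formal charge. C4 and C8 are stereocentres in the reactant as drawn, and in the ring product both are doubly bonded carbons, leaving the ester-bearing carbon as its one stereocentre.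

Each reaction energy is taken between the separate, relaxed molecules of the two sides; the comparison is of electronic energies in the gas phase; both levels are run on one set of geometries, from B3LYP-D3(BJ)/def2-SVP. From B3LYP/def2-SVP to B3LYP-D3(BJ)/def2-SVP this step's reaction energy goes from -39.3 kcal/mol to -33.7 kcal/mol; the shift is +5.6 kcal/mol. In this class, with 538 steps counted, the median shift is +5.4 kcal/mol, with eight of ten between +4.8 kcal/mol and +5.9 kcal/mol; among those counted, this step lies inside that span. With a further step of this class in hand, the class's rule gives that step's reaction energy at B3LYP-D3(BJ)/def2-SVP as the one at B3LYP/def2-SVP plus 5.4 kcal/mol; 0.6 kcal/mol is the margin, as far as that span reaches from the median; the margin tells how well the one level can stand in for the other in this class, not how accurate either is. Worked on this step, -39.3 kcal/mol plus 5.4 kcal/mol makes -33.9 kcal/mol, against -33.7 kcal/mol at B3LYP-D3(BJ)/def2-SVP; the two values lie 0.2 kcal/mol apart, inside the margin.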